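In `CC[C:8](C)=[N+:9]=[N-:3].C1COC([C:2]#[CH:7])O1>>CC[C@@:8]1(C)[N:9]=[N:3][C:2](C2OCCO2)=[CH:7]1`, the bonds that have to be made are C8-C7 and N3-C2. The step drawn here, read from left to right, is a 1,3-dipolar cycloaddition of a diazo compound to an alkyne. The diazo partner, `CC[C:8](C)=[N+:9]=[N-:3]`, carries a methyl group and an ethyl group on C8. C8 is double-bonded to N9, which bears the formal positive charge, and N9 is double-bonded to the terminal N3, which bears the formal negative charge. The alkyne, `[CH:7]#[C:2]C1OCCO1`, has a hydrogen on the terminal C7, and its other alkyne carbon, C2, is attached to the ring carbon lying between the two oxygen atoms of a dioxolane ring. In the product, `CC[C@:8]1(C)[CH:7]=[C:2](C2OCCO2)[N:3]=[N:9]1`, the new bonds C8-C7 and N3-C2 close a ring through C8, N9, N3, C2 and C7. C8-N9 drops to a single bond, and C7-C2, triple in the alkyne, is a double bond here. C8 now bears four single bonds and is a stereocentre, drawn with one configuration, and the formal charges on N9 and N3 are gone. Geometries from B3LYP-D3(BJ)/def2-SVP; on them electronic energies in the gas phase, barriers from the complex of the two partners. 16.0 kcal/mol at M06-2X/def2-TZVP, 14.9 kcal/mol at ωB97M-V/def2-TZVP: this step's barrier moves by -1.1 kcal/mol between the two. In its class the 54 steps computed alike have a median move of -1.5 kcal/mol; eight of ten are found in the span from -2.1 kcal/mol to -1.1 kcal/mol: this step lies at the upper edge of that span. For a next step of this class computed alike, add the class's median to its barrier at M06-2X/def2-TZVP and allow 0.6 kcal/mol either way for the barrier at ωB97M-V/def2-TZVP: in eight of ten cases or more a counted step stayed within the allowance. Left as they are, this step's two barriers are 1.1 kcal/mol apart; the median puts the sum at 14.5 kcal/mol, a distance of 0.4 kcal/mol: within the allowance. This step is one of the 54 steps counted.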